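`CN(C)C(=O)[C@@:1]1([Se@@:5](C)=[O:6])CCC[CH2:8]1`

Bonds H8-O6, H8-C8 and C1-Se5 are the ones to look for in `CN(C)C(=O)[C@@:1]1([Se@@:5](C)=[O:6])CCC[CH2:8]1>>CN(C)C(=O)[C:1]1=[CH:8]CCC1.C[Se:5][OH:6]`. As drawn, from left to right, this step is a selenoxide syn elimination.

What is the molecule on the left? `CN(C)C(=O)C1([Se@@](C)=O)CCCC1` is built on a five-membered ring of carbon atoms. C1 is a ring atom that bears the dimethylamide group, through its carbonyl carbon, and Se5; it carries no hydrogen. Se5 bears a methyl group and a doubly bonded O6. C8 is the ring methylene next to C1, and H8 is one of its two hydrogens. Se5 is drawn as a stereocentre.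

Which bonds are new and which are gone? H8-O6 is the new bond: H8 passes from C8 to O6, and H8-C8 breaks. C1-Se5 breaks in the same step. C8-C1 rises to a double bond.

What stands on the right? There are two separate molecules. `CN(C)C(=O)[C:1]1=[CH:8]CCC1` is the ring with its amide group, and here C8 keeps one hydrogen. `C[Se:5][OH:6]` is the selenium fragment: Se5 has its methyl group and a single bond to O6, and O6 carries the former H8.

Electronic energies in the gas phase are used throughout; by reaction energy is meant the difference between the separate, relaxed molecules of the two sides; both levels are run on one set of geometries, from B3LYP-D3(BJ)/def2-SVP.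

This step's reaction energy reads 1.0 kcal/mol at M06-2X/def2-TZVP and 2.1 kcal/mol at ωB97M-V/def2-TZVP: a shift of +1.1 kcal/mol.

Among the 99 steps counted for this class, shifts run from +0.6 kcal/mol to +1.4 kcal/mol in eight cases of ten, with a median of +1.0 kcal/mol; this step, one of those counted, lies inside that span.

For a further step in this class, the reaction energy at ωB97M-V/def2-TZVP is estimated as the one at M06-2X/def2-TZVP plus 1.0 kcal/mol, give or take 0.4 kcal/mol, that span's farthest reach from its median; that margin is on the change of level alone.

On this step: 1.0 kcal/mol plus 1.0 kcal/mol gives 2.0 kcal/mol; the value computed at ωB97M-V/def2-TZVP is 2.1 kcal/mol, a gap of 0.1 kcal/mol, inside the margin.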